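`CCOC1=[CH:9][C@@H:6]2[N:3]=[N:4][C@@:7]1(C)[N:2]=[N:1]2>>CCOc1[c:7](C)[n:4][n:3][cH:6][cH:9]1.[N:1]#[N:2]`

`C[C@@:7]12C(C3CC3)=[CH:9][C@@H:6]([N:3]=[N:4]1)[N:1]=[N:2]2>>C[c:7]1c(C2CC2)[cH:9][cH:6][n:3][n:4]1.[N:1]#[N:2]`

The pair shown is made of two reactions of a single class: from left to right as drawn, a retro-Diels-Alder loss of dinitrogen from the bicyclic adduct of an azine and an alkyne each time.

The ethoxy member and the cyclopropyl member have one bicyclic skeleton on the left-hand side. Bridgeheads C6 and C7 are linked by three bridges: N3-N4 and N2-N1, each drawn as a double bond, and a third of two carbons, C9 and an unlabelled ring carbon, drawn double-bonded to each other. C6 carries a hydrogen and C7 a methyl group. The right-hand side of each reaction holds two molecules: dinitrogen, made of N1 and N2, and a six-membered ring of C7, N4, N3, C6, C9 and the unlabelled carbon. Two bonds break, C7-N2 and N1-C6, and N2-N1 rises to a triple bond. The ring bonds C7-N4, C6-N3 and C6-C9, drawn single on the left, gain double-bond character, and N3-N4 gives up part of its own. The one changed group stands on the unlabelled carbon: an ethoxy group, bonded through oxygen, in the ethoxy member, and a cyclopropyl group, bonded through one of its carbons, in the cyclopropyl member. On both sides that carbon is bonded to C7 and C9, which places the group next to C7, an atom that loses a bond.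

A difference of 1.0 kcal/mol or less is too close to call; above that, the lower reaction energy is the more negative or less positive one; the level B3LYP-D3(BJ)/def2-SVP and the gas phase are common to the four reaction energies; for both members the reaction energy is taken between the separate, relaxed molecules of the two sides, right-hand side less left-hand side; reactants and products keep the structures optimised at B3LYP-D3(BJ)/def2-SVP, where their harmonic frequencies are computed as well; in the zero-point-corrected energy each molecule's electronic energy is raised by the zero-point energy of its harmonic vibrations.

Taken in electronic energy, the reaction energy is -62.1 kcal/mol in the ethoxy member's case and -59.1 kcal/mol in the cyclopropyl member's; the two differ by 3.0 kcal/mol, with the ethoxy member the lower.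

In the zero-point-corrected energy the ethoxy member shows a reaction energy of -64.3 kcal/mol, the cyclopropyl member one of -61.4 kcal/mol; the difference comes to 2.9 kcal/mol, and the lower value belongs to the ethoxy member.

The difference, the cyclopropyl member's reaction energy less the ethoxy member's, is what a formal exchange would cost or give: the cyclopropyl member's reaction forwards together with the ethoxy member's backwards.

The ethoxy member's reaction energy shifts by -2.2 kcal/mol between electronic energy and the zero-point-corrected energy; the cyclopropyl member's shifts by -2.3 kcal/mol; the difference between the two changes by 0.1 kcal/mol, from +3.0 kcal/mol to +2.9 kcal/mol.

In this class, where 48 pairs of 35 reactions are counted, 0.1 kcal/mol is the median size of a difference's change, 2.4 kcal/mol that of a reaction energy's shift; in eight pairs out of ten the change is 0.2 kcal/mol or less; a lower member can be named in electronic energy in 26 pairs: in the zero-point-corrected energy the same member is lower in 25, the other in none, and the call is too close in 1; this pair is part of that count.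

Given a further pair from this class, take the difference in the zero-point-corrected energy to be its value in electronic energy: within 0.2 kcal/mol of that value eight times out of ten; the lower member stays the lower in 25 of 26 pairs that can be ranked; single reaction energies are shifted at least twice as much, 2.4 kcal/mol against 0.1 kcal/mol in the median; whether the harmonic treatment is right in itself, these counts do not say.

This pair: a change of 0.1 kcal/mol in the difference, within the 0.2 kcal/mol that covers eight pairs in ten; the ranking is the same both times: the ethoxy member lies lower in electronic energy and in the zero-point-corrected energy.

How often such an estimate holds was counted on some computed cases of the class; for further cases it may hold less often.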